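How high is the barrier of this step, and how far does that number depend on the level of theory?

Let us start from the drawing: `CC(=O)[C:7](C)=[N+:1]=[N-:8].c1coc([C:4]#[CH:2])c1>>CC(=O)[C@:7]1(C)[N:1]=[N:8][CH:2]=[C:4]1c1ccco1`. On the left, C7 carries a methyl group and a carbonyl group, and that carbonyl group has a methyl group of its own. C7 is also bonded to N1, and N1 to N8. N1 bears a formal positive charge and the terminal nitrogen N8 a formal negative charge. In the other molecule, C2 carries one hydrogen at the end of the triple bond C4-C2, and C4 carries a furan ring through one of the ring's carbons.

On the right, two bonds form: C7-C4 and N8-C2. They close a ring through C7, N1, N8, C2 and C4, and that ring keeps the methyl group and the carbonyl group on C7 and the furan ring on C4. C7-N1 drops to a single bond, and C4-C2 is drawn as a double bond in the product.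

As drawn, from left to right, this step is a 1,3-dipolar cycloaddition of a diazo compound to an alkyne.

The saddle point and the minima on both sides were optimised at B3LYP-D3(BJ)/def2-SVP, and each other level is a single point on those geometries. At the saddle point, the reacting atoms form a ring of five atoms, and the carbonyl group on C7 is s-trans.

Three questions are open. What does going to each other level do to the barrier? What barrier stands at each level? And what reaction energy belongs to each level?

The level is B3LYP-D3(BJ)/def2-SVP in the gas phase, the energies are given in electronic energy and a barrier is counted from the separated molecules, unless something else is named.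

Begin with the dispersion term that stands in the name of the geometry's own level. At B3LYP-D3(BJ)/def2-SVP, in electronic energy, the D3(BJ) dispersion term lowers the barrier, counted from the separated molecules, by 9.2 kcal/mol. Now take the other levels one at a time. In electronic energy in the gas phase, the change from B3LYP-D3(BJ)/def2-SVP to M06-2X/6-311+G(d,p)//B3LYP-D3(BJ)/def2-SVP raises the barrier, counted from the separated molecules, by 3.6 kcal/mol. Then comes the next one: in electronic energy in the gas phase, the change from B3LYP-D3(BJ)/def2-SVP to PBE0-D3(BJ)/def2-TZVP//B3LYP-D3(BJ)/def2-SVP raises the barrier, counted from the separated molecules, by 2.6 kcal/mol. The third of these single points completes the shifts: in electronic energy in the gas phase, the change from B3LYP-D3(BJ)/def2-SVP to ωB97X-D/6-311+G(d,p)//B3LYP-D3(BJ)/def2-SVP raises the barrier, counted from the separated molecules, by 4.9 kcal/mol.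

With the shifts told, take the barriers themselves, in the same order, with the geometry's own level in front and the level without the dispersion term next. In the calculation, one set of structures, the saddle point and the minima on both sides as optimised at B3LYP-D3(BJ)/def2-SVP, gives a barrier in electronic energy above the separated molecules in the gas phase of 12.6 kcal/mol at B3LYP-D3(BJ)/def2-SVP, 21.8 kcal/mol at B3LYP/def2-SVP, 16.2 kcal/mol at M06-2X/6-311+G(d,p), 15.2 kcal/mol at PBE0-D3(BJ)/def2-TZVP and 17.5 kcal/mol at ωB97X-D/6-311+G(d,p).

Now the reaction energies, the other number that each level gives for this step. Each one compares the two reactants on the left of the drawing with the ring product on the right, and the same order of levels serves here as well. The calculation starts from a reaction energy of -51.9 kcal/mol at B3LYP-D3(BJ)/def2-SVP in the gas phase, in electronic energy, between the separate, relaxed molecules of the two sides. Next stands a reaction energy of -42.7 kcal/mol at B3LYP/def2-SVP//B3LYP-D3(BJ)/def2-SVP in the gas phase, in electronic energy, between the separate, relaxed molecules of the two sides. Then there is a reaction energy of -52.3 kcal/mol at M06-2X/6-311+G(d,p)//B3LYP-D3(BJ)/def2-SVP in the gas phase, in electronic energy, between the separate, relaxed molecules of the two sides. After that comes a reaction energy of -55.3 kcal/mol at PBE0-D3(BJ)/def2-TZVP//B3LYP-D3(BJ)/def2-SVP in the gas phase, in electronic energy, between the separate, relaxed molecules of the two sides. The last of the five is a reaction energy of -54.4 kcal/mol at ωB97X-D/6-311+G(d,p)//B3LYP-D3(BJ)/def2-SVP in the gas phase, in electronic energy, between the separate, relaxed molecules of the two sides.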